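The groups on the reacting atoms, read off the drawing: `C[C:4](N[C@@H:8](C)[CH:1]=O)=[CH2:3]>>C[C@:4]1([CH2:3][CH:1]=O)N[C@H:8]1C`. A class means here the same pattern of bonds that form, break or change their order, between the same elements; its members are steps of two public data sets, computed anew.

The reactant is one open-chain molecule with a nitrogen in its middle, and that nitrogen carries one hydrogen. On one side of the nitrogen sits C4, an alkene carbon that also bears a methyl group; its double bond runs to C3, a bare methylene end with two hydrogens. That half of the molecule is an enamine. On the other side of the nitrogen sits C8, a saturated stereocentre bearing one hydrogen, a methyl group and a formyl group, whose carbon is C1. C1 has its doubly bonded oxygen and one hydrogen, and C8 is its only link to the rest of the molecule. C4 and C8 share no bond in the reactant; each is joined to the nitrogen. C1 and C3 share no bond either.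

Two bonds form, one breaks, and one changes its order, all among these four carbons. C8-C1 breaks, which takes the formyl group off C8. C1-C3 forms, so C3 is now a methylene group carrying the formyl group. C4-C3 drops to a single bond. C8-C4 forms, and this closes a three-membered ring of C4, C8 and the nitrogen, an aziridine whose nitrogen keeps its hydrogen. C4 is now a saturated stereocentre in that ring, bearing its methyl group and C3, while C8 bears one hydrogen and its methyl group. At the saddle point the reacting atoms C1, C3, C4 and C8 form a ring of four atoms.

Electronic energies in the gas phase, barriers from the minimum at the reactant end of the path; both levels on geometries from B3LYP-D3(BJ)/def2-SVP. This step's barrier reads 71.1 kcal/mol at B3LYP/def2-SVP and 70.0 kcal/mol at B3LYP-D3(BJ)/def2-SVP, a move by -1.1 kcal/mol. For that change the class's median is -0.5 kcal/mol over 256 steps computed alike; eight of ten lie between -1.8 kcal/mol and +0.2 kcal/mol; this step lies inside that span. A small median move, -0.5 kcal/mol: what counts on a next step of this class computed alike is the allowance, 1.3 kcal/mol around the barrier at B3LYP/def2-SVP with the median added: it held in eight of ten or more of these steps. For this step the sum is 70.6 kcal/mol and the barrier at B3LYP-D3(BJ)/def2-SVP 70.0 kcal/mol: 0.6 kcal/mol apart, within the allowance; taken as it is, the barrier at B3LYP/def2-SVP misses that at B3LYP-D3(BJ)/def2-SVP by 1.1 kcal/mol; this step is itself among the 256 steps counted.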